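Look first at what sits around the atoms that react: `C[N:7](C)C.C1C[CH:2]([Cl:1])C1>>C[N+:7](C)(C)[CH:2]1CCC1.[Cl-:1]`. On the left, N7 carries three methyl groups. C2 carries Cl1 and one hydrogen, and its other two bonds run to ring carbons. That ring holds four carbons. What must change? N7-C2 forms and C2-Cl1 breaks. On the right, N7 bears a formal positive charge and Cl1 stands alone as chloride.

As drawn, from left to right, this step is a Menshutkin reaction (an amine with an alkyl halide).

How high should the climb be? You can reason this through from the structures, as a forecaster did. The forecaster reasoned that a secondary carbon would be a harder target than a primary one. It thought that the three methyl groups would get in the way of the amine's approach. The forecaster argued that the small ring would resist the flattening of C2 in the transition state. Chloride was thought to be an adequate leaving group and no more. The forecaster concluded that all of this would push the barrier up.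

What about the far side of the step? The forecaster reasoned that a neutral pair would turn into a pair of ions. It judged that separating the cation from chloride would not be strongly favourable, even with both ions solvated. It expected the cost around the new quaternary centre to remain in the product. The forecaster concluded that the products would lie above the reactants.

Now to the calculation. The level is ωB97M-V/def2-TZVP//B3LYP-D3(BJ)/ma-def2-SVP (with p functions on hydrogen) in a conductor-like polarizable continuum model of acetonitrile and the energies are given in electronic energy, unless something else is named; a barrier is counted from the separated molecules; the geometries were optimised in that medium too.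

So how high is the barrier? The calculation arrives at a barrier in electronic energy above the separated molecules at ωB97M-V/def2-TZVP//B3LYP-D3(BJ)/ma-def2-SVP (with p functions on hydrogen) in a conductor-like polarizable continuum model of acetonitrile that comes to 19.1 kcal/mol. The blind forecast of 31.0 kcal/mol for the barrier in electronic energy above the separated molecules at ωB97M-V/def2-TZVP//B3LYP-D3(BJ)/ma-def2-SVP (with p functions on hydrogen) in a conductor-like polarizable continuum model of acetonitrile was 11.9 kcal/mol too high.

But which barrier do you mean? That figure is only the bare electronic one, so let us walk through the other kinds of energy. With zero-point energy included, you have a barrier in electronic energy with zero-point energy above the separated molecules at ωB97M-V/def2-TZVP//B3LYP-D3(BJ)/ma-def2-SVP (with p functions on hydrogen) in a conductor-like polarizable continuum model of acetonitrile that comes to 19.5 kcal/mol. The next kind gives a barrier in enthalpy above the separated molecules at ωB97M-V/def2-TZVP//B3LYP-D3(BJ)/ma-def2-SVP (with p functions on hydrogen) in a conductor-like polarizable continuum model of acetonitrile that comes to 19.6 kcal/mol.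

The free energy of activation is the difference in free energy between the saddle point and the separated reactants, the quantity that governs the rate constant. Its harmonic form comes out as a barrier in free energy (harmonic, 1 atm) above the separated molecules at ωB97M-V/def2-TZVP//B3LYP-D3(BJ)/ma-def2-SVP (with p functions on hydrogen) in a conductor-like polarizable continuum model of acetonitrile that comes to 30.2 kcal/mol. The Grimme treatment gives a barrier in free energy (low modes after Grimme, 1 atm) above the separated molecules at ωB97M-V/def2-TZVP//B3LYP-D3(BJ)/ma-def2-SVP (with p functions on hydrogen) in a conductor-like polarizable continuum model of acetonitrile that comes to 30.9 kcal/mol. A change of standard state brings a barrier in free energy (harmonic, 1 M) above the separated molecules at ωB97M-V/def2-TZVP//B3LYP-D3(BJ)/ma-def2-SVP (with p functions on hydrogen) in a conductor-like polarizable continuum model of acetonitrile that comes to 28.3 kcal/mol. In that standard state, the Grimme treatment gives a barrier in free energy (low modes after Grimme, 1 M) above the separated molecules at ωB97M-V/def2-TZVP//B3LYP-D3(BJ)/ma-def2-SVP (with p functions on hydrogen) in a conductor-like polarizable continuum model of acetonitrile that comes to 29.0 kcal/mol.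

Now the level of theory: what do the other functionals give?

On the geometries optimised at B3LYP-D3(BJ)/ma-def2-SVP (with p functions on hydrogen), the saddle point's and those of the minima on both sides, the barrier in electronic energy above the separated molecules in a conductor-like polarizable continuum model of acetonitrile comes to 11.3 kcal/mol at B3LYP-D3(BJ)/ma-def2-SVP (with p functions on hydrogen), 18.9 kcal/mol at PBE0-D3(BJ)/def2-TZVP, 19.0 kcal/mol at ωB97X-D/def2-TZVP and 19.1 kcal/mol at ωB97M-V/def2-TZVP.

And the medium? Going from the gas phase to a conductor-like polarizable continuum model of dichloromethane at B3LYP-D3(BJ)/ma-def2-SVP (with p functions on hydrogen), both on the geometries optimised in a conductor-like polarizable continuum model of acetonitrile, in electronic energy, lowers the barrier, counted from the separated molecules, by 7.9 kcal/mol. Then, going from the gas phase to a conductor-like polarizable continuum model of acetonitrile at B3LYP-D3(BJ)/ma-def2-SVP (with p functions on hydrogen), both on the geometries optimised in a conductor-like polarizable continuum model of acetonitrile, in electronic energy, lowers the barrier, counted from the separated molecules, by 9.0 kcal/mol. And for the third medium, going from the gas phase to a conductor-like polarizable continuum model of water at B3LYP-D3(BJ)/ma-def2-SVP (with p functions on hydrogen), both on the geometries optimised in a conductor-like polarizable continuum model of acetonitrile, in electronic energy, lowers the barrier, counted from the separated molecules, by 9.2 kcal/mol.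

Where does the step lead? It has a -23.1 kcal/mol reaction energy in electronic energy between the minima at the two ends of the path at ωB97M-V/def2-TZVP//B3LYP-D3(BJ)/ma-def2-SVP (with p functions on hydrogen) in a conductor-like polarizable continuum model of acetonitrile. It also has a -27.8 kcal/mol reaction energy in electronic energy between the minima at the two ends of the path at B3LYP-D3(BJ)/ma-def2-SVP (with p functions on hydrogen) in a conductor-like polarizable continuum model of acetonitrile. The calculation adds a -19.5 kcal/mol reaction energy in electronic energy between the separate, relaxed molecules of the two sides at ωB97M-V/def2-TZVP//B3LYP-D3(BJ)/ma-def2-SVP (with p functions on hydrogen) in a conductor-like polarizable continuum model of acetonitrile. The blind forecast of 6.0 kcal/mol for the reaction energy in electronic energy between the separate, relaxed molecules of the two sides at ωB97M-V/def2-TZVP//B3LYP-D3(BJ)/ma-def2-SVP (with p functions on hydrogen) in a conductor-like polarizable continuum model of acetonitrile was 25.5 kcal/mol too high.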